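`O=[c:1]1[o:9][c:7](-c2ccccn2)[n:4][s:5]1`

What sits on the reacting atoms? Look at C7 and you find a pyridine ring, joined through the ring carbon next to its nitrogen, so the pyridine nitrogen stands two bonds away from C7. Look at C1 and you find a carbonyl oxygen outside the ring. S5 and N4 carry no group at all, and O9 is a ring oxygen with C1 on one side and C7 on the other. Here is the whole step as you have it on the board: `O=[c:1]1[o:9][c:7](-c2ccccn2)[n:4][s:5]1>>O=[C:1]=[O:9].c1ccc([C:7]#[N+:4][S-:5])nc1`. As drawn, from left to right, this step is a loss of carbon dioxide from a 1,3,4-oxathiazol-2-one to a nitrile sulfide.

Now take the molecules one by one. What is the reactant? The reactant, `O=c1oc(-c2ccccn2)ns1`, is a five-membered ring of two carbons, one oxygen, one nitrogen and one sulfur, with the pyridine ring attached to it. And the products? `O=C=O` is carbon dioxide, and `[S-][N+]#Cc1ccccn1` is the nitrile sulfide, with the pyridine ring still in place on its carbon, a formal plus charge on nitrogen and a formal minus charge on sulfur.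

Which bonds change? Two bonds break: C7-O9 and S5-C1. No bond forms between atoms that were apart in the reactant. The ring is cut in two places, and its atoms part into C1 and O9 on one side and C7, N4 and S5 on the other.

What happens on each side? C1 keeps its carbonyl oxygen, and C1-O9 rises to a double bond, so C1 ends with two double bonds to oxygen. C7 keeps its pyridine ring. C7-N4, double in the drawn ring, is a triple bond in the drawn product. N4 stands between C7 and S5 in the reactant and in the product alike, and S5 becomes the terminal atom of the chain, with the formal minus charge.

Which groups stand at the ends of the two breaking bonds? C7-O9 has the pyridine ring on its carbon end, and S5-C1 has the carbonyl oxygen on its carbon end.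

How far a bond has come means the share that it has made of its change in Wiberg bond order between the path's two ends; energies are electronic, at B3LYP-D3(BJ)/def2-SVP, in the gas phase, counted from the minimum at the reactant end of the path. The barrier comes to 33.0 kcal/mol, the reaction energy to +7.0 kcal/mol. The saddle point has C7-O9 at 2.04 Å (bond order 0.28) and S5-C1 at 2.19 Å (bond order 0.53). At the saddle point the two breaking bonds have come 61% of their way on the mean; its class, 44 steps computed alike, has a median of 62%, with eight of ten from 61% to 63%: this step lies at the lower edge of that span. Halved at the median of their reaction energies, +8.6 kcal/mol, these steps show a median of 62% at the saddle points of the less uphill half and of 62% in the other half: in this class the two halves do not part clearly; this step is of the less uphill half. Beside two other classes computed alike, from the most downhill on, each with its median reaction energy and the median of how far the bonds have come at its saddle points: 166 steps of the kind a 1,3-dipolar cycloaddition of a nitrile ylide to an alkene: -61.9 kcal/mol, 23%; 195 steps of the kind a rearrangement of an isocyanide to a nitrile: -19.3 kcal/mol, 61%; this step's own class, 44 steps: +8.6 kcal/mol, 62%. Of every 100 steps of this step's class 100 have the bond in C7-O9's place further along at the saddle point, 0 the one in S5-C1's place, and in 0 the two are level or no call can be made; in this step C7-O9 is the further along. This step's barrier is better taken from ωB97M-V/def2-TZVP, which on the same geometries gives 40.8 kcal/mol. For steps of this kind ωB97M-V/def2-TZVP puts the reaction energy about 9 kcal/mol higher than B3LYP-D3(BJ)/def2-SVP does, which would make it about +16 kcal/mol for this step. At ωB97M-V/def2-TZVP the median reaction energy for this step's class would be about +18 kcal/mol in place of +8.6 kcal/mol. At ωB97M-V/def2-TZVP the median reaction energy for the 1,3-dipolar cycloaddition of a nitrile ylide to an alkene would be about -70 kcal/mol in place of -61.9 kcal/mol.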